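`O=[S@:5]1[O:1][CH2:2][CH:6]=[CH:7][C@@H:4]1C1CCCC1`

C4 carries a cyclopentyl group and is bonded to S5. S5 carries the exocyclic oxygen and the ring oxygen O1. O1 is bonded to the methylene carbon C2, C2 to C6, and C6 is double-bonded to C7, which closes onto C4. That makes a ring of six atoms.

The reaction as drawn: `O=[S@:5]1[O:1][CH2:2][CH:6]=[CH:7][C@@H:4]1C1CCCC1>>O=[S:5]=[O:1].C1CCC(/[CH:4]=[CH:7]\[CH:6]=[CH2:2])C1`.

As drawn, from left to right, this step is a retro-hetero-Diels-Alder loss of sulfur dioxide from a sultine to a diene.

Reading the two sides, C4-S5 and C2-O1 break. C4-C7 rises to a double bond, and so does C6-C2. C7-C6 drops to a single bond. O1-S5 rises to a double bond in the small product.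

From the structures alone, the forecaster reasoned that the carbon-sulfur bond at C4 would be long and weak. It judged the sulfinate oxygen a good leaving group. It expected the cyclopentyl group on C4 to weaken that bond further and to bring the barrier down.

For the reaction energy, the forecaster expected an uphill step in electronic energy. It reasoned that two sigma bonds would be traded for one new pi bond and an extra sulfur-oxygen double bond. It thought the cyclopentyl group sitting cis in the diene would cost part of the gain. The forecaster expected conjugation in the diene to help and the cyclic reactant to stay favoured.

So how high is the climb? Energies are given in electronic energy at ωB97M-V/def2-TZVP//B3LYP-D3(BJ)/def2-SVP in the gas phase, unless something else is named, and a barrier is counted from the reactant at its lowest located minimum. The calculation has a barrier in electronic energy above the reactant at its lowest located minimum at ωB97M-V/def2-TZVP//B3LYP-D3(BJ)/def2-SVP in the gas phase that comes to 29.6 kcal/mol. The blind forecast of 23.0 kcal/mol for the barrier in electronic energy above the reactant at its lowest located minimum at ωB97M-V/def2-TZVP//B3LYP-D3(BJ)/def2-SVP in the gas phase lies 6.6 kcal/mol under the calculated value.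

Now the kinds of energy. Zero-point energy is the vibrational energy a molecule keeps even at its lowest vibrational level. With that term in, the step has a barrier in electronic energy with zero-point energy above the reactant at its lowest located minimum at ωB97M-V/def2-TZVP//B3LYP-D3(BJ)/def2-SVP in the gas phase that comes to 28.1 kcal/mol. Enthalpy comes next, with a barrier in enthalpy above the reactant at its lowest located minimum at ωB97M-V/def2-TZVP//B3LYP-D3(BJ)/def2-SVP in the gas phase that comes to 28.2 kcal/mol. The harmonic treatment then gives a barrier in free energy (harmonic, 1 atm) above the reactant at its lowest located minimum at ωB97M-V/def2-TZVP//B3LYP-D3(BJ)/def2-SVP in the gas phase that comes to 28.9 kcal/mol. Treating the low modes after Grimme gives a barrier in free energy (low modes after Grimme, 1 atm) above the reactant at its lowest located minimum at ωB97M-V/def2-TZVP//B3LYP-D3(BJ)/def2-SVP in the gas phase that comes to 28.3 kcal/mol. The standard state comes at the end of this list, with a barrier in free energy (harmonic, 1 M) above the reactant at its lowest located minimum at ωB97M-V/def2-TZVP//B3LYP-D3(BJ)/def2-SVP in the gas phase that comes to 28.9 kcal/mol and a barrier in free energy (low modes after Grimme, 1 M) above the reactant at its lowest located minimum at ωB97M-V/def2-TZVP//B3LYP-D3(BJ)/def2-SVP in the gas phase that comes to 28.3 kcal/mol.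

Other levels on the same structures come next. On the geometries optimised at B3LYP-D3(BJ)/def2-SVP, the saddle point's and those of the minima on both sides, the barrier in electronic energy above the reactant at its lowest located minimum in the gas phase comes to 25.2 kcal/mol at B3LYP-D3(BJ)/def2-SVP, 31.9 kcal/mol at M06-2X/6-311+G(d,p), 26.2 kcal/mol at PBE0-D3(BJ)/def2-TZVP and 29.6 kcal/mol at ωB97M-V/def2-TZVP. Set against B3LYP-D3(BJ)/def2-SVP, M06-2X/6-311+G(d,p)//B3LYP-D3(BJ)/def2-SVP raises the barrier, counted from the reactant at its lowest located minimum, by 6.7 kcal/mol, both in electronic energy in the gas phase.

One last set of shifts closes the barrier part. Going from the gas phase to a conductor-like polarizable continuum model of acetonitrile at B3LYP-D3(BJ)/def2-SVP, in electronic energy, moves the barrier, counted from the reactant at its lowest located minimum, by 0.2 kcal/mol, which counts as about the same, and going from the gas phase to the SMD (solvation model based on density) continuum model of acetonitrile at B3LYP-D3(BJ)/def2-SVP, in electronic energy, moves the barrier, counted from the reactant at its lowest located minimum, by 0.0 kcal/mol, which counts as about the same. Then going from the gas phase to a conductor-like polarizable continuum model of toluene at B3LYP-D3(BJ)/def2-SVP, in electronic energy, moves the barrier, counted from the reactant at its lowest located minimum, by 0.1 kcal/mol, which counts as about the same, and going from the gas phase to the SMD (solvation model based on density) continuum model of toluene at B3LYP-D3(BJ)/def2-SVP, in electronic energy, moves the barrier, counted from the reactant at its lowest located minimum, by 0.1 kcal/mol, which counts as about the same.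

Where does the step lead? The path closes with a reaction energy of 6.5 kcal/mol in electronic energy between the minima at the two ends of the path at ωB97M-V/def2-TZVP//B3LYP-D3(BJ)/def2-SVP in the gas phase. The geometry's own level has a reaction energy of 9.5 kcal/mol in electronic energy between the minima at the two ends of the path at B3LYP-D3(BJ)/def2-SVP in the gas phase. The two products stand at a reaction energy of 9.5 kcal/mol in electronic energy between the separate, relaxed molecules of the two sides at ωB97M-V/def2-TZVP//B3LYP-D3(BJ)/def2-SVP in the gas phase. The blind forecast of 9.0 kcal/mol for the reaction energy in electronic energy between the separate, relaxed molecules of the two sides at ωB97M-V/def2-TZVP//B3LYP-D3(BJ)/def2-SVP in the gas phase lies 0.5 kcal/mol under the calculated value and counts as a hit.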